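`C[C:9]#[N+:1][O-:8].COc1ccc([N:3]=[C:5]=O)cc1`

We change one thing on the board: the group on N3, a 4-methoxyphenyl in one reaction and a methyl in the other. Let us draw both in full, the 4-methoxyphenyl reaction as `C[C:9]#[N+:1][O-:8].COc1ccc([N:3]=[C:5]=O)cc1>>COc1ccc(-[n:3]2[c:9](C)[n:1][o:8][c:5]2=O)cc1` and the methyl reaction as `C[C:9]#[N+:1][O-:8].C[N:3]=[C:5]=O>>C[c:9]1[n:1][o:8][c:5](=O)[n:3]1C`. The molecule `C[C:9]#[N+:1][O-:8]` is common to the two, and it meets `COc1ccc([N:3]=[C:5]=O)cc1` in one case and `C[N:3]=[C:5]=O` in the other. Reading across the arrow, we see two bonds form, C9-N3 and O8-C5, and a ring of five atoms closes through N3, C9, N1, O8 and C5.

Now we place the change. The group stands directly on N3, an atom that gains a bond in this reaction, and N3 is also bonded to C5, the carbon of the other new bond.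

That leaves us with questions. What does the change do to the barrier? What happens at C9-N3, the bond on the group's own atom? What happens at O8-C5, one atom further out? Where does the reaction end in each case?

Let us fix the convention at this point: what follows is electronic energy at ωB97M-V/def2-TZVP on geometries from B3LYP-D3(BJ)/def2-SVP in the gas phase, with each barrier counted from the separated molecules, wherever nothing else is named. In the calculation, going from the methyl member to the 4-methoxyphenyl member lowers the barrier in electronic energy above the separated molecules at ωB97M-V/def2-TZVP//B3LYP-D3(BJ)/def2-SVP in the gas phase by 1.7 kcal/mol, from 21.3 kcal/mol to 19.6 kcal/mol. We also look at the level that gave the geometries, where the barrier in electronic energy above the separated molecules at B3LYP-D3(BJ)/def2-SVP in the gas phase for the methyl member, 19.6 kcal/mol, and that for the 4-methoxyphenyl member, 18.7 kcal/mol, are about the same.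

Now we turn to the transition state of each member, and a second convention goes on the board: charges are IAO charges and bond orders are Wiberg bond orders in the IAO basis, at B3LYP-D3(BJ)/def2-SVP. We begin at N3, the atom that carries the group. How long is C9-N3 in each member? C9-N3 at the transition state of the 4-methoxyphenyl member, 2.19 Å, is longer than that bond at the transition state of the methyl member, 2.14 Å. Then we walk one atom along the ring to C5 and ask the same of O8-C5. O8-C5 at the transition state of the methyl member, 2.16 Å, is longer than that bond at the transition state of the 4-methoxyphenyl member, 2.04 Å.

How evenly do the two new bonds come along? For the methyl member, C9-N3 and O8-C5 are about equally far along at the transition state of the methyl member. Where do the two members stand along the path? The transition state is early in both members. What of the charges on the four atoms that take part in the new bonds? The two members are about the same in the charge on C9, the charge on O8, the charge on N3 and the charge on C5, all at the transition state.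

Now the other end of the reaction, the ring products `COc1ccc(-n2c(C)noc2=O)cc1` and `Cc1noc(=O)n1C`. The reaction energy in electronic energy between the separate, relaxed molecules of the two sides at ωB97M-V/def2-TZVP//B3LYP-D3(BJ)/def2-SVP in the gas phase for the methyl member, -60.0 kcal/mol, is lower than that for the 4-methoxyphenyl member, -57.1 kcal/mol.

And does the barrier go along with a bond length at the transition state in this pair?

In this pair the lower barrier in electronic energy above the separated molecules at ωB97M-V/def2-TZVP//B3LYP-D3(BJ)/def2-SVP in the gas phase goes with the shorter O8-C5 distance at the transition state.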